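The exam question: for the step `CO/[C:7](=[N:9]\C)[N-:1][N+:4]#[C:5]C(C)(C)C>>CO[c:7]1[n:9](C)[c:5](C(C)(C)C)[n:4][n:1]1`, how high is the barrier at each level of theory, and how far does each value lie from the value at the level of the geometry?

C5 carries the tert-butyl group and is triply bonded to N4, which bears the formal positive charge. N1 stands next to N4 and bears the formal negative charge. C7 carries the methoxy group and is bonded to N1 on one side and to N9 on the other, and N9 carries the methyl group. C5-N9 forms, and this new bond closes the ring. The product as drawn holds a five-membered ring. The step drawn here, read from left to right, is a ring closure of an N-imidoyl nitrile imine to a 4H-1,2,4-triazole.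

The saddle point and the minima on both sides were optimised at B3LYP-D3(BJ)/def2-SVP, and every other level is a single point on those structures. How high is the barrier at each level? What reaction energy belongs to each? And how far does each barrier lie from the one at the level of the geometry?

Unless the sentence names something else, read every energy as electronic energy at B3LYP-D3(BJ)/def2-SVP in the gas phase and every barrier as measured from the reactant at its lowest located minimum. In the calculation, one set of structures, the saddle point and the minima on both sides as optimised at B3LYP-D3(BJ)/def2-SVP, gives a barrier in electronic energy above the reactant at its lowest located minimum in the gas phase of 4.9 kcal/mol at B3LYP-D3(BJ)/def2-SVP, 3.9 kcal/mol at B3LYP-D3(BJ)/6-31G(d), 4.7 kcal/mol at B3LYP-D3(BJ)/def2-TZVP, 4.8 kcal/mol at M06-2X/6-31G(d), 4.9 kcal/mol at PBE0-D3(BJ)/def2-SVP and 3.9 kcal/mol at ωB97X-D/6-311+G(d,p).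

Now the reaction energies. At the level of the geometry, closing the ring carries a reaction energy that comes to -50.4 kcal/mol in electronic energy between the reactant and the product, each at its lowest located minimum at B3LYP-D3(BJ)/def2-SVP in the gas phase. Two single points yield a reaction energy that comes to -51.7 kcal/mol in electronic energy between the reactant and the product, each at its lowest located minimum at B3LYP-D3(BJ)/6-31G(d)//B3LYP-D3(BJ)/def2-SVP in the gas phase and a reaction energy that comes to -48.0 kcal/mol in electronic energy between the reactant and the product, each at its lowest located minimum at B3LYP-D3(BJ)/def2-TZVP//B3LYP-D3(BJ)/def2-SVP in the gas phase. The next two yield a reaction energy that comes to -57.3 kcal/mol in electronic energy between the reactant and the product, each at its lowest located minimum at M06-2X/6-31G(d)//B3LYP-D3(BJ)/def2-SVP in the gas phase and a reaction energy that comes to -56.0 kcal/mol in electronic energy between the reactant and the product, each at its lowest located minimum at PBE0-D3(BJ)/def2-SVP//B3LYP-D3(BJ)/def2-SVP in the gas phase. The remaining single point yields a reaction energy that comes to -56.6 kcal/mol in electronic energy between the reactant and the product, each at its lowest located minimum at ωB97X-D/6-311+G(d,p)//B3LYP-D3(BJ)/def2-SVP in the gas phase.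

Now each barrier against the level of the geometry, in the order used for the barriers. In electronic energy in the gas phase, the change from B3LYP-D3(BJ)/def2-SVP to B3LYP-D3(BJ)/6-31G(d)//B3LYP-D3(BJ)/def2-SVP moves the barrier, counted from the reactant at its lowest located minimum, by 1.0 kcal/mol: the two values count as about the same. Then, in electronic energy in the gas phase, the change from B3LYP-D3(BJ)/def2-SVP to B3LYP-D3(BJ)/def2-TZVP//B3LYP-D3(BJ)/def2-SVP moves the barrier, counted from the reactant at its lowest located minimum, by 0.2 kcal/mol: the two values count as about the same. Next, in electronic energy in the gas phase, the change from B3LYP-D3(BJ)/def2-SVP to M06-2X/6-31G(d)//B3LYP-D3(BJ)/def2-SVP moves the barrier, counted from the reactant at its lowest located minimum, by 0.1 kcal/mol: the two values count as about the same. In electronic energy in the gas phase, the change from B3LYP-D3(BJ)/def2-SVP to PBE0-D3(BJ)/def2-SVP//B3LYP-D3(BJ)/def2-SVP moves the barrier, counted from the reactant at its lowest located minimum, by 0.0 kcal/mol: the two values count as about the same. Finally, in electronic energy in the gas phase, the change from B3LYP-D3(BJ)/def2-SVP to ωB97X-D/6-311+G(d,p)//B3LYP-D3(BJ)/def2-SVP moves the barrier, counted from the reactant at its lowest located minimum, by 1.0 kcal/mol: the two values count as about the same.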